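Let us put the step on the board: `Cc1ccc(N2CCC(CCO[c:2]3ccc([S@@+](C)[O-])[cH:7][cH:4]3)CC2)nn1.[CH3:6]>>Cc1ccc(N2CCC(CCO[C:2]3=CC=C([S@@+](C)[O-])[CH:7][C@H:4]3[CH3:6])CC2)nn1`. The forecaster thought that an unpaired electron should end up shared over the ring carbons around C4. It reasoned that the oxygen on C2 should stabilise that electron. What happens here is an addition of a small carbon radical to a ring carbon of a six-membered aromatic ring.

Let us read the drawing before going on. The methyl radical brings its carbon, C6, to C4, and C4 has C2 and C7 as ring neighbours. C2 carries the oxygen of the ether chain, and the sulfinyl group sits on the ring carbon para to C2. C4-C6 is the one new bond, while C4-C7 and C2-C4 both drop to single bonds as drawn. In the product as drawn, C7 carries the unpaired electron and C4 bears the methyl carbon.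

Now back to the forecaster's thinking on the height of the climb. The forecaster reasoned that the methyl radical is small and weakly nucleophilic, so polar effects should matter only slightly. It reasoned that the alkoxy and sulfinyl groups should partly offset each other. The remote tail should add only small effects. The forecaster judged that the cost of disturbing the aromatic ring should be only partly repaid at the saddle point. The forecaster expected an electronic barrier similar to that of methyl addition to a simple benzene ring. Zero-point changes should add a small amount. The forecaster argued that the loss of translational and rotational entropy should be the main addition to the free energy when two species combine. The forecaster concluded that the step should be exothermic but not strongly so, and that this would imply a fairly early transition state. It expected the forming C4-C6 bond to remain long.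

Now we turn to the calculation, where values are gas-phase free energy (low modes after Grimme, 298 K, 1 atm), counted from the separate molecules. Both energies and geometries are those of the neural network potential OrbMol v2.

How high is the climb? The two reactants face an 18.3 kcal/mol barrier. The blind forecast of 16.5 kcal/mol for the barrier lay 1.8 kcal/mol too low. Next comes a reaction energy of -6.0 kcal/mol between the isolated, relaxed molecules of the two sides. The path started from one initial conformer.

Now the geometry, beginning with the ring bonds at C4. We write down a C4-C7 distance of 1.38 Å in the path's first minimum and a C2-C4 distance of 1.40 Å at the path's start. Beside them we set a C4-C7 distance of 1.40 Å at the saddle and a C2-C4 distance of 1.42 Å at the saddle. The third column of our sketch holds a C4-C7 distance of 1.50 Å at the product end of the path and a C2-C4 distance of 1.50 Å at the path's end.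

That leaves the new bond. For the product we write a C4-C6 distance of 1.54 Å at the end of the path. The transition state shows C4-C6 measuring 2.19 Å in the transition state. The forecast of 2.29 Å for C4-C6 ended up 0.10 Å too long. The potential approximates ωB97M-V in def2-TZVPD. A shift fitted to DFT on similar steps raised the energy of the separated reactants by four tenths of a kcal/mol.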